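Start with the drawings: the tert-butyl member is `C[C:9]1=[C:5](C(C)(C)C)[CH2:8][C:3](=[O:6])[CH2:2]1` and the cyclopentyl member is `C[C:9]1=[C:5](C2CCCC2)[CH2:8][C:3](=[O:6])[CH2:2]1`. Both reactants are five-membered rings with one ketone carbonyl and one ring double bond. C3 is the carbonyl carbon, flanked by the methylene carbons C2 and C8, and C5 and C9 share the double bond. The labelled step, for the tert-butyl member: `CC(C)(C)[C:5]1=[C:9](C)[CH2:2][C:3](=[O:6])[CH2:8]1>>CC(C)(C)[C:5]([C:9](C)=[CH2:2])=[CH2:8].[C-:3]#[O+:6]`. C8-C3 breaks and C2-C3 breaks, the carbonyl unit leaves as carbon monoxide, and the rest stays as a diene. C8-C5 rises to a double bond, C9-C2 rises to a double bond, C3-O6 rises to a triple bond, and C5-C9 drops to a single bond. The one change is the group on C5, tert-butyl or cyclopentyl. C5 sits next to C8, one end of a breaking bond, and C9 across the double bond carries a methyl.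

The forecaster reasoned that the group on C5 and the methyl on C9 would both be held in the ring plane. The forecaster pictured the tert-butyl group compressed against that methyl, with no hydrogen to turn toward it. It reasoned that the cyclopentyl group could turn its one methine hydrogen that way. It expected the opening ring to give both groups room at the transition state. It argued that the tert-butyl reactant would gain more relief on the way there, and that this would lower its barrier relative to the cyclopentyl one. It concluded that the tert-butyl member would have the lower barrier, by a gap of definite size.

What follows is electronic energy at ωB97M-V/def2-TZVP on geometries from B3LYP-D3(BJ)/def2-SVP in the gas phase wherever nothing else is named, with each barrier counted from the reactant at its lowest located minimum. On direction, the blind forecast that the tert-butyl member would have the lower barrier does not hold: the barrier in electronic energy above the reactant at its lowest located minimum at ωB97M-V/def2-TZVP//B3LYP-D3(BJ)/def2-SVP in the gas phase for the cyclopentyl member, 58.7 kcal/mol, is lower than that for the tert-butyl member, 60.3 kcal/mol. The blind forecast of 1.5 kcal/mol for the gap by which the tert-butyl member would lie below the other, both barriers taken in electronic energy above the reactant at its lowest located minimum at ωB97M-V/def2-TZVP//B3LYP-D3(BJ)/def2-SVP in the gas phase, came out 3.1 kcal/mol too large. Side by side, the barrier in electronic energy above the reactant at its lowest located minimum at ωB97M-V/def2-TZVP//B3LYP-D3(BJ)/def2-SVP in the gas phase of the tert-butyl member lies 1.6 kcal/mol above that of the cyclopentyl member.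

Now the saddle points. Charges are IAO charges and bond orders are Wiberg bond orders in the IAO basis, at B3LYP-D3(BJ)/def2-SVP. The group stands on C5, next to C8. The bond to ask about next is C8-C3, then C2-C3 on the methyl side. C2-C3 and C8-C3 are about equally far along at the transition state of the tert-butyl member, and C2-C3 and C8-C3 are about equally far along at the transition state of the cyclopentyl member. In the calculation, the transition state is central in both members. For the remaining measures at the saddle point, the two members are about the same in the mean share of their change in bond order that the two breaking bonds have made, the charge on C8, the charge on C2, the charge on C3 and the synchronicity, all at the transition state. Where the step ends: the reaction energy in electronic energy between the separate, relaxed molecules of the two sides at ωB97M-V/def2-TZVP//B3LYP-D3(BJ)/def2-SVP in the gas phase for the cyclopentyl member, 27.4 kcal/mol, and that for the tert-butyl member, 26.6 kcal/mol, are about the same. One last look at the pair of barriers: the barrier in electronic energy above the reactant at its lowest located minimum at B3LYP-D3(BJ)/def2-SVP in the gas phase for the cyclopentyl member, 56.4 kcal/mol, is lower than that for the tert-butyl member, 58.2 kcal/mol.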